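What sits on the atoms that must react? The molecule `O=[S:9]1(=O)[CH2:2][CH:6]=[C:3](Cl)[CH2:4]1` is a five-membered ring. S9 carries two oxygens and is bonded to two methylene carbons, C2 and C4, which bear nothing but hydrogen. The chlorine sits on C3, which is bonded to C4 and double-bonded to C6.

Which bonds have to change? C2-S9 and C4-S9 break. C2-C6 rises to a double bond, C3-C4 rises to a double bond, and C6-C3 drops to a single bond. What leaves is `O=S=O`, and what stays is the diene `C=CC(=C)Cl`.

What could be said before any energy was known? The forecaster reasoned that the chlorine was on neither breaking bond, so its effect on the barrier should be small. The forecaster expected a barrier close to that of the ring without chlorine, since two bonds to sulfur would have to stretch substantially before the new pi system formed. It reasoned that two carbon-sulfur bonds would be exchanged for one further carbon-carbon pi bond and a stable free sulfur dioxide. It expected the fragmentation to be slightly uphill in electronic energy.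

How high is the saddle point, and on what scale? What follows is electronic energy at ωB97M-V/def2-TZVP on geometries from B3LYP-D3(BJ)/def2-SVP in the gas phase wherever nothing else is named, with each barrier counted from the reactant at its lowest located minimum. The calculation places the step at a 34.0 kcal/mol barrier in electronic energy above the reactant at its lowest located minimum at ωB97M-V/def2-TZVP//B3LYP-D3(BJ)/def2-SVP in the gas phase. The blind forecast of 36.0 kcal/mol for the barrier in electronic energy above the reactant at its lowest located minimum at ωB97M-V/def2-TZVP//B3LYP-D3(BJ)/def2-SVP in the gas phase came out 2.0 kcal/mol too high, which counts as a hit.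

What of the two sides once separated? Here the calculation finds a 15.4 kcal/mol reaction energy in electronic energy between the separate, relaxed molecules of the two sides at ωB97M-V/def2-TZVP//B3LYP-D3(BJ)/def2-SVP in the gas phase. The blind forecast of 6.0 kcal/mol for the reaction energy in electronic energy between the separate, relaxed molecules of the two sides at ωB97M-V/def2-TZVP//B3LYP-D3(BJ)/def2-SVP in the gas phase came out 9.4 kcal/mol too low.

Does vibration alter the barrier? Zero-point energy is the vibrational energy that a molecule retains even at absolute zero. With it comes a 32.0 kcal/mol barrier in electronic energy with zero-point energy above the reactant at its lowest located minimum at ωB97M-V/def2-TZVP//B3LYP-D3(BJ)/def2-SVP in the gas phase. Enthalpy gives a 32.3 kcal/mol barrier in enthalpy above the reactant at its lowest located minimum at ωB97M-V/def2-TZVP//B3LYP-D3(BJ)/def2-SVP in the gas phase. Harmonic free energy gives a 31.5 kcal/mol barrier in free energy (harmonic, 1 atm) above the reactant at its lowest located minimum at ωB97M-V/def2-TZVP//B3LYP-D3(BJ)/def2-SVP in the gas phase. Does the standard state need checking too? Taken at the other standard state, the harmonic treatment gives a 31.5 kcal/mol barrier in free energy (harmonic, 1 M) above the reactant at its lowest located minimum at ωB97M-V/def2-TZVP//B3LYP-D3(BJ)/def2-SVP in the gas phase. With the low modes after Grimme, the calculation has a 31.4 kcal/mol barrier in free energy (low modes after Grimme, 1 atm) above the reactant at its lowest located minimum at ωB97M-V/def2-TZVP//B3LYP-D3(BJ)/def2-SVP in the gas phase, and at the other standard state a 31.4 kcal/mol barrier in free energy (low modes after Grimme, 1 M) above the reactant at its lowest located minimum at ωB97M-V/def2-TZVP//B3LYP-D3(BJ)/def2-SVP in the gas phase.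

What of the level of theory? Keeping the structures of the saddle point and of the minima on both sides as B3LYP-D3(BJ)/def2-SVP gave them, the barrier in electronic energy above the reactant at its lowest located minimum in the gas phase is 19.7 kcal/mol at B3LYP-D3(BJ)/def2-SVP, 31.9 kcal/mol at M06-2X/def2-TZVP, 27.2 kcal/mol at PBE0-D3(BJ)/def2-SVP, 29.6 kcal/mol at ωB97X-D/6-311+G(d,p) and 34.0 kcal/mol at ωB97M-V/def2-TZVP. Set against the level that made the geometries, each of the others has its own shift. In electronic energy in the gas phase, the change from B3LYP-D3(BJ)/def2-SVP to PBE0-D3(BJ)/def2-SVP//B3LYP-D3(BJ)/def2-SVP raises the barrier, counted from the reactant at its lowest located minimum, by 7.5 kcal/mol. In electronic energy in the gas phase, the change from B3LYP-D3(BJ)/def2-SVP to ωB97X-D/6-311+G(d,p)//B3LYP-D3(BJ)/def2-SVP raises the barrier, counted from the reactant at its lowest located minimum, by 9.9 kcal/mol. In electronic energy in the gas phase, the change from B3LYP-D3(BJ)/def2-SVP to M06-2X/def2-TZVP//B3LYP-D3(BJ)/def2-SVP raises the barrier, counted from the reactant at its lowest located minimum, by 12.3 kcal/mol.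

Is there a solvent effect to reckon with? Going from the gas phase to a conductor-like polarizable continuum model of acetonitrile at B3LYP-D3(BJ)/def2-SVP, in electronic energy, moves the barrier, counted from the reactant at its lowest located minimum, by 1.0 kcal/mol, which counts as about the same. Going from the gas phase to a conductor-like polarizable continuum model of toluene at B3LYP-D3(BJ)/def2-SVP, in electronic energy, moves the barrier, counted from the reactant at its lowest located minimum, by 0.6 kcal/mol, which counts as about the same. Going from the gas phase to the SMD (solvation model based on density) continuum model of toluene at B3LYP-D3(BJ)/def2-SVP, in electronic energy, moves the barrier, counted from the reactant at its lowest located minimum, by 0.6 kcal/mol, which counts as about the same.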